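`COC(=O)[C:8]1=[C:9](OC(C)=O)[C@H:10]2[CH:4]=[CH:5][C@@H:2]1[CH2:6][CH2:11]2`

The bonds that have to be broken are C10-C11 and C2-C6, and no bond has to be made between atoms not yet joined: `COC(=O)[C:8]1=[C:9](OC(C)=O)[C@H:10]2[CH:4]=[CH:5][C@@H:2]1[CH2:6][CH2:11]2>>COC(=O)[c:8]1[c:9](OC(C)=O)[cH:10][cH:4][cH:5][cH:2]1.[CH2:6]=[CH2:11]`. As drawn, from left to right, this step is a retro-Diels-Alder loss of an alkene from a bicyclooctadiene to an arene. The reactant has two bridgehead carbons, C2 and C10, each bearing one hydrogen, and three bridges link them. One bridge runs through C8 and C9, which share a double bond. Another runs through C5 and C4, which also share a double bond and bear one hydrogen each. The remaining bridge is the saturated two-carbon unit C6-C11, with two hydrogens on each carbon. The atoms C2, C8, C9, C10, C4 and C5 make up a six-membered ring, in which C2 and C10 stand opposite each other. C8, bonded to C2, carries the methyl ester group through the ester's carbonyl carbon. C9, bonded to C10, carries the acetoxy group through oxygen. When C10-C11 and C2-C6 break, the two-carbon unit leaves as ethene, and C6-C11 rises to a double bond. The six-membered ring remains as the arene: C10-C9, C10-C4, C8-C2 and C2-C5 gain double-bond character, while C9-C8 and C5-C4 lose their localised double bonds to the ring. The new benzene ring carries the methyl ester group and the acetoxy group on neighbouring carbons, and C2 and C10 are now ring carbons that each keep one hydrogen and are no longer stereocentres.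

Geometries from B3LYP-D3(BJ)/def2-SVP; on them electronic energies in the gas phase, barriers from the reactant at its lowest located minimum. The barrier of this step: 28.7 kcal/mol at B3LYP-D3(BJ)/def2-SVP; 35.3 kcal/mol at ωB97M-V/def2-TZVP; the move, +6.6 kcal/mol. Among the 112 steps of its class computed alike the median move is +6.6 kcal/mol; between +5.8 kcal/mol and +7.9 kcal/mol lie eight of ten: this step lies inside that span. For a next step of this class computed alike: add the class's median to the barrier at B3LYP-D3(BJ)/def2-SVP and allow for 1.3 kcal/mol: in eight of ten or more of these steps the sum lay that near the barrier at ωB97M-V/def2-TZVP. For this step too the sum came within the allowance: 35.3 kcal/mol, 0.0 kcal/mol from its barrier at ωB97M-V/def2-TZVP; without the median added the miss is 6.6 kcal/mol; this step is itself among the 112 steps counted.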